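`CO[CH2:6][C:5][N:3](C)C`

Let us start with what is on the board. C5 carries the dimethylamino group through N3, bears no hydrogen, and is bonded to C6. C6 carries the methoxy group and two hydrogens, and H6 is one of them. The step as drawn is `CO[CH2:6][C:5][N:3](C)C>>CO/[CH:6]=[CH:5]/[N:3](C)C`. Reading across, we see H6 start on C6 and end on C5: H6-C6 breaks, H6-C5 forms, and C6-C5 rises to a double bond. As drawn, from left to right, this step is a 1,2-shift of hydrogen in a singlet carbene.

How high is the saddle point between these two ends? One saddle point carries several numbers, and we have to ask which of them we mean when we say the barrier. How far does that number move when we leave bare electronic energy? And where do we begin the count?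

Here the level is ωB97M-V/def2-TZVP//B3LYP-D3(BJ)/def2-SVP in the gas phase, energies are told in electronic energy and a barrier is measured from the reactant at its lowest located minimum, save where something else is named. On that footing, the saddle point stands at a 27.2 kcal/mol barrier in electronic energy above the reactant at its lowest located minimum at ωB97M-V/def2-TZVP//B3LYP-D3(BJ)/def2-SVP in the gas phase.

Now we walk through the kinds of energy, one at a time. With zero-point energy included, we write a 24.6 kcal/mol barrier in electronic energy with zero-point energy above the reactant at its lowest located minimum at ωB97M-V/def2-TZVP//B3LYP-D3(BJ)/def2-SVP in the gas phase. Passing to enthalpy, the board carries a 24.3 kcal/mol barrier in enthalpy above the reactant at its lowest located minimum at ωB97M-V/def2-TZVP//B3LYP-D3(BJ)/def2-SVP in the gas phase.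

The free energy of activation is the free energy of the saddle point minus the free energy of the reactant, each taken at a given temperature and standard state. In the harmonic treatment, the calculation arrives at a 25.1 kcal/mol barrier in free energy (harmonic, 1 atm) above the reactant at its lowest located minimum at ωB97M-V/def2-TZVP//B3LYP-D3(BJ)/def2-SVP in the gas phase. With the low modes handled after Grimme, we have a 24.8 kcal/mol barrier in free energy (low modes after Grimme, 1 atm) above the reactant at its lowest located minimum at ωB97M-V/def2-TZVP//B3LYP-D3(BJ)/def2-SVP in the gas phase. Beside it we note that the barrier, counted from the reactant at its lowest located minimum, falls by 2.4 kcal/mol when free energy (low modes after Grimme, 1 atm) takes the place of electronic energy at B3LYP-D3(BJ)/def2-SVP in the gas phase.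

The standard state is the next item on our list. The harmonic treatment then comes to a 25.1 kcal/mol barrier in free energy (harmonic, 1 M) above the reactant at its lowest located minimum at ωB97M-V/def2-TZVP//B3LYP-D3(BJ)/def2-SVP in the gas phase. The treatment after Grimme comes to a 24.8 kcal/mol barrier in free energy (low modes after Grimme, 1 M) above the reactant at its lowest located minimum at ωB97M-V/def2-TZVP//B3LYP-D3(BJ)/def2-SVP in the gas phase.

From where have we been counting? So far, every barrier on the board starts at the reactant at its lowest located minimum. A second zero is available, and counting from it we write a 28.0 kcal/mol barrier in electronic energy above the minimum at the reactant end of the path at ωB97M-V/def2-TZVP//B3LYP-D3(BJ)/def2-SVP in the gas phase.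

Where does the step lead? The step ends with a -30.0 kcal/mol reaction energy in electronic energy between the minima at the two ends of the path at ωB97M-V/def2-TZVP//B3LYP-D3(BJ)/def2-SVP in the gas phase. We also write a -34.5 kcal/mol reaction energy in electronic energy between the minima at the two ends of the path at B3LYP-D3(BJ)/def2-SVP in the gas phase.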